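The groups next to the metal open the reading of this step: `[RhH2+:1]<-1<-2(<-[P:5](C)(CC[P:6]2(C)C)C)(<-[OH:4]C)<-[CH2:8]=[CH:2]1CO[C@@]1(COc2c(O1)cccc2)C1NCC[N:3]=1>>[RhH+:1]<-1(<-[P:5](C)(C)CC[P:6]1(C)C)([C@@H:2](CO[C@]1(C2NCC[N:3]=2)COc2c(O1)cccc2)[CH3:8])<-[OH:4]C`. In the starting complex Rh1 holds bis(dimethylphosphino)ethane and methanol. The phosphorus atoms P5 and P6 complete a ring with Rh1 through an ethane bridge. Beside them Rh1 holds its hydrides, H1 among them, and the alkene C2-C8 side-on. C2 bears a methylene group that leads through oxygen to a carbon of a benzodioxane ring, and this carbon also carries a cyclic amidine containing N3. The drawing shows an insertion of an alkene into one rhodium-hydrogen bond of a cationic dihydride. C8-H1 forms, and Rh1-H1 and Rh1-C8 pass into an agostic contact. In the end drawing C2 sits on Rh1 as an alkyl carbon and C8 has become a methyl group, while the benzodioxane and amidine rings keep all their bonds. The origin of both geometries and energies is OrbMol v2, which is a neural network potential. The drawing leaves several questions open. Must the alkene turn before H1 can travel to C8? At the start the alkene is already lined up with the bond from Rh1 to H1. Does Rh1 let go of H1 and C8 once the new bond exists? The drawing leaves it out, but at the end H1 and C8 are still held by Rh1, an agostic contact. Does the contact between the methanol hydrogen H4 and the amidine nitrogen survive the step? The distance H4···N3 keeps the value 1.8 Å from start to end. How many arrangements of the ligands enter the calculation? One arrangement of the ligands was computed. The geometry is read along the bonds that change, then outward to the atoms around them. Rh1-H1 is 1.58 Å at the start, 1.62 Å at the transition state and 1.86 Å at the end. Rh1-C8 passes from 2.25 Å at the start to 2.23 Å in the transition state and to 2.33 Å at the end. C2-C8 is 1.37 Å at the start, 1.42 Å at the saddle point and 1.50 Å at the end. The angle Rh1-H1-C8 goes from 69° through about 90° in the transition structure to 97°. C8-H1 is 1.18 Å at the end. No length is given for C8-H1 in the transition structure, where the method is less sure. At the saddle point Rh1-C2 is 2.15 Å, at the end 2.07 Å. On the chelate, at the transition state Rh1-P6 is 2.31 Å; it is 2.37 Å at the start and 2.22 Å at the end, and at the transition state Rh1-P5 measures 2.30 Å; it is 2.26 Å at the start and 2.36 Å at the end. The whole holds one positive charge, and no counterion was included. OrbMol v2 aims to copy ωB97M-V/def2-TZVPD; a small network trained at that level on like steps corrected its electronic energies. Zero-point energy is left out of the electronic energies, while a hydrogen moves in this step. Numbers mean gas-phase electronic energy, counted from the starting minimum. On this scale the step passes over a barrier that comes to 4.7 kcal/mol. The path began from one starting conformer. The end lies 1.6 kcal/mol below the start.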